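In `COC(=O)[C:7](/[CH:1]=[N:4]/c1ccccc1OC)=[N+:3]=[N-:6]>>COC(=O)[c:7]1[cH:1][n:4](-c2ccccc2OC)[n:6][n:3]1`, the bond that has to be made is N4-N6, and none has to be broken. The step drawn here, read from left to right, is a ring closure of an alpha-diazoimine to a 1,2,3-triazole.

What does the reactant bring to that bond? C7 carries three partners: the carbonyl carbon of the methyl ester group, C1, and N3. N3 is the inner nitrogen of the diazo group and bears a formal positive charge. N6 is the terminal nitrogen of that group, is bonded to N3 alone, and bears a formal negative charge.

What stands at the other end of the new bond? C1 bears one hydrogen and is double-bonded to N4, the imine nitrogen. N4 carries an aryl ring, and the ring carbon ortho to the one bonded to N4 bears a methoxy group.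

What does the product look like? It is a five-membered ring of three nitrogens and two carbons, with no formal charge on any atom. Its ring runs from C7 through C1, N4 and N6 to N3, and N3 is bonded to C7.

Which other bonds differ between the two drawings? With the product written in alternating single and double bonds, N4-C1 and C7-N3 drop to single bonds and C1-C7 rises to a double bond. N4 then has three single bonds, to C1, to N6 and to the aryl ring.

The barriers told here are electronic energies, all at B3LYP-D3(BJ)/def2-SVP; each barrier stands above the reactant at its lowest located minimum; the geometries are those optimised in the gas phase, and a solvent model enters by single-point energies on them. This step's barrier stands at 5.9 kcal/mol in a conductor-like polarizable continuum model of acetonitrile and at 5.4 kcal/mol in the SMD (solvation model based on density) continuum model of acetonitrile: a change of -0.5 kcal/mol. Among the steps counted for the class, 92 in all, the shifts centre on a median of -0.6 kcal/mol, with eight of ten inside -0.7 kcal/mol to -0.4 kcal/mol; this step is one of the counted; it lies within that span. With a further step of the class in view, the estimate of the barrier in the SMD model of acetonitrile is the value in the conductor-like model of acetonitrile less 0.6 kcal/mol; the margin that goes with the estimate is 0.2 kcal/mol, the span's greatest distance from the median; what the margin covers is the shift's spread among the counted steps, not a model's error. On the present step 5.9 kcal/mol less 0.6 kcal/mol comes out at 5.3 kcal/mol, beside 5.4 kcal/mol computed in the SMD model of acetonitrile; the two lie 0.1 kcal/mol apart, inside the margin; without the 0.6 kcal/mol of the rule the gap is 0.5 kcal/mol.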